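Which groups sit on or next to the reacting atoms of `CC(=O)OC[C:7](COC(C)=O)=[C:8]=O.FC(F)(F)[C:4]#[CH:1]>>CC(=O)OC[C:7]1(COC(C)=O)[C:8](=O)[C:4](C(F)(F)F)=[CH:1]1`?

The step drawn here, read from left to right, is a [2+2] cycloaddition of a ketene with an alkyne to a cyclobutenone.

In the ketene, C7 is the substituted end of the cumulated unit, and C8 is the carbon that carries the oxygen. C7 bears two identical acetoxymethyl groups, each a methylene linked through oxygen to an acetyl group. C8 has no substituent beyond that oxygen. In the alkyne, C4 bears a trifluoromethyl group and C1 bears a hydrogen atom.

Which bonds change between these atoms? Two bonds form, C7-C1 and C8-C4. The substituted ketene carbon C7 joins the hydrogen-bearing alkyne carbon, and the carbonyl carbon C8 joins the alkyne carbon with the trifluoromethyl group. C7-C8 drops to a single bond from the double bond of the ketene. C4-C1 drops from a triple bond to a double bond.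

What does the product hold at these atoms? Its ring has four carbon atoms. C7 has four carbon neighbours: C8, C1 and the methylene carbons of the two acetoxymethyl groups. The carbonyl carbon C8 is bonded directly to C4, the ring carbon that bears the trifluoromethyl group.

The level is B3LYP-D3(BJ)/def2-SVP throughout, and the kind of energy is electronic; no structure was relaxed in a solvent model: each such model acts on the gas-phase geometries as they are; a barrier is counted from the separated molecules.

This step's barrier is 22.2 kcal/mol in the gas phase and 22.1 kcal/mol in a conductor-like polarizable continuum model of acetonitrile, and the shift is -0.1 kcal/mol.

Looking at all 80 counted steps of this class, the same change of medium shifts the barrier by -1.7 kcal/mol in the median, and by -3.2 kcal/mol to -0.4 kcal/mol in eight of ten; this step belongs to those counted and lies above that span.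

Turning to a further step of this class, to get the barrier in the conductor-like model of acetonitrile, take 1.7 kcal/mol off the one in the gas phase, plus or minus 1.5 kcal/mol, the span's greatest distance from the median; no error of a continuum model is in that margin, only the spread of the shift; with 1.5 kcal/mol of margin on 1.7 kcal/mol, eight cases of ten share the sign of the shift, while its size runs from -3.2 kcal/mol to -0.4 kcal/mol.

With this step's own numbers the rule reads 22.2 kcal/mol less 1.7 kcal/mol, or 20.5 kcal/mol; the barrier computed in the conductor-like model of acetonitrile is 22.1 kcal/mol; the two lie 1.6 kcal/mol apart, outside the margin; the barrier in the gas phase, left as it is, lies 0.1 kcal/mol from the value computed in the conductor-like model of acetonitrile: nearer than the rule's estimate. On the same geometries the more reliable ωB97M-V/def2-TZVP gives this step a gas-phase barrier of 32.3 kcal/mol.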